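`CC(=O)[CH:5]=[N+:7]=[N-:4].FC(F)[C:6]#[CH:1]>>CC(=O)[C@H:5]1[N:7]=[N:4][C:6](C(F)F)=[CH:1]1`

`Clc1ccc([CH:5]=[N+:7]=[N-:4])cc1.FC(F)[C:6]#[CH:1]>>FC(F)[C:6]1=[CH:1][C@@H:5](c2ccc(Cl)cc2)[N:7]=[N:4]1`

Read from left to right, both reactions drawn here are of one class: each is a 1,3-dipolar cycloaddition of a diazo compound to an alkyne.

The alkyne stays the same in both reactions: a terminal alkyne with a hydrogen on C1 and a difluoromethyl group on C6. The diazo unit is also shared, a chain of C5, N7 and N4. C5 carries one hydrogen, N7 stands in the middle with a formal plus charge, and N4 sits at the end with a formal minus charge. The bond changes are shared too. Two new bonds form, C5-C1 and N4-C6, and no bond breaks as drawn. C5-N7 drops to a single bond, and C1-C6 goes from a triple bond to a double bond.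

The one group that changes sits on C5, an atom that takes on a new bond. The acetyl member has an acetyl group there, with its carbonyl carbon bonded straight to C5. The 4-chlorophenyl member has a benzene ring there, joined to C5 through one ring carbon, with the chlorine on the ring carbon opposite.

Each product is a ring of five atoms, running C5, N7, N4, C6, C1 and back to C5. C5 is now a saturated carbon holding its hydrogen and the changed group. N7 and N4 are joined by a double bond, as are C6 and C1, and C6 keeps the difluoromethyl group. Neither product has formal charges.

No lower barrier is named where the two lie within 1.0 kcal/mol; for either member a barrier is the height above the separated molecules; every barrier below is computed at B3LYP-D3(BJ)/def2-SVP in the gas phase; one set of geometries, from B3LYP-D3(BJ)/def2-SVP, serves both kinds of energy, and the harmonic frequencies come from there too; 298.15 K and 1 atm, ideal gas, are the conditions of the free energies; two freely moving molecules have become one body at the saddle point, which trades translation and rotation for vibration, and the free energy counts this trade where the electronic energy does not.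

In electronic energy, the acetyl member has a barrier of 11.8 kcal/mol and the 4-chlorophenyl member one of 9.7 kcal/mol: the 4-chlorophenyl member has the lower barrier, by 2.1 kcal/mol.

For the acetyl member the barrier in free energy is 24.8 kcal/mol, for the 4-chlorophenyl member it is 22.4 kcal/mol; the 4-chlorophenyl member's is the lower by 2.4 kcal/mol.

The change from electronic energy to free energy moves the acetyl member's barrier by +13.0 kcal/mol and the 4-chlorophenyl member's by +12.7 kcal/mol; taken as the 4-chlorophenyl member's barrier less the acetyl member's, the gap is -2.1 kcal/mol in electronic energy and -2.4 kcal/mol in free energy, a move of 0.3 kcal/mol.

With 327 pairs of 313 reactions of this class counted, the median size of a barrier's move is 12.8 kcal/mol, that of a gap's move 0.6 kcal/mol; 1.1 kcal/mol or less is the move of eight gaps in ten; the order that is called in electronic energy, in 226 pairs, stands in free energy in 196, is turned round in none and is too close to call in 30; this pair is one of those counted.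

If a further pair of this class is in question, the estimate of the gap in free energy is the gap in electronic energy, to within 1.1 kcal/mol in eight cases of ten; against a gap's 0.6 kcal/mol, a barrier's own median move is 12.8 kcal/mol: twice as much or more; these numbers are on the change of the kind of energy alone, not on how true the harmonic treatment is.

For this pair the gap's move is 0.3 kcal/mol: within the 1.1 kcal/mol that covers eight cases of ten; the order of the two holds, with the 4-chlorophenyl member the lower in electronic energy as in free energy.

How often such an estimate holds was counted on some computed cases of the class; for further cases it may hold less often.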